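What has to be made and what has to be broken in `FC(F)(F)[C:10]#[N+:1][CH-:3][C:5]1=[C:4]([CH3:8])CCC1>>FC(F)(F)/[CH:10]=[N:1]/[CH:3]=[C:5]1/CCC[C:4]1=[CH2:8]`? H8-C10 forms and H8-C8 breaks.

The step drawn here, read from left to right, is a [1,6] shift of hydrogen from a methyl group, cis to the dipole on the far carbon of the vinyl group, to the nitrile carbon of a C-vinyl nitrile ylide, giving a 2-azatriene.

What else has to change? Read the drawing along the chain. H8 starts on the methyl carbon C8, which hangs on the five-membered ring at C4. C4 is doubly bonded to C5, C5 carries C3, C3 is joined to N1, and N1 is triply bonded to C10, which bears the trifluoromethyl group. The reactant carries a formal plus charge on N1 and a formal minus charge on C3; the product carries neither. C8-C4 rises to a double bond, C5-C3 rises to a double bond, C4-C5 drops to a single bond, and N1-C10 drops to a double bond.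

A barrier for this change is always a barrier at some level. Which level found the geometry? The saddle point and the minima on both sides were optimised at B3LYP-D3(BJ)/def2-SVP in the gas phase, and each other level here is a single point on those geometries. Two things remain open. How far does the barrier differ when the level changes? And how far does the reaction energy differ?

Energies are given in electronic energy at B3LYP-D3(BJ)/def2-SVP in the gas phase and a barrier is counted from the reactant at its lowest located minimum, unless something else is named.

Before any height is trusted, the size of each shift has to be known. The first check is B3LYP/def2-SVP. Set against B3LYP-D3(BJ)/def2-SVP, B3LYP/def2-SVP//B3LYP-D3(BJ)/def2-SVP raises the barrier, counted from the reactant at its lowest located minimum, by 1.7 kcal/mol; both barriers are in electronic energy in the gas phase. The second check is PBE0-D3(BJ)/def2-TZVP. Set against B3LYP-D3(BJ)/def2-SVP, PBE0-D3(BJ)/def2-TZVP//B3LYP-D3(BJ)/def2-SVP moves the barrier, counted from the reactant at its lowest located minimum, by 0.5 kcal/mol: the two values count as about the same; both barriers are in electronic energy in the gas phase.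

With both shifts in hand, a careful reader still asks for the heights themselves. The barrier in electronic energy above the reactant at its lowest located minimum in the gas phase, always with the saddle point and the minima on both sides as optimised at B3LYP-D3(BJ)/def2-SVP, comes to 15.5 kcal/mol at B3LYP-D3(BJ)/def2-SVP, 17.2 kcal/mol at B3LYP/def2-SVP and 16.0 kcal/mol at PBE0-D3(BJ)/def2-TZVP.

That leaves the other end of the path: where does the product lie relative to the reactant, level by level? The optimised pair of structures yields a -20.8 kcal/mol reaction energy in electronic energy between the reactant and the product, each at its lowest located minimum at B3LYP-D3(BJ)/def2-SVP in the gas phase. The first single point on that pair brings a -20.5 kcal/mol reaction energy in electronic energy between the reactant and the product, each at its lowest located minimum at B3LYP/def2-SVP//B3LYP-D3(BJ)/def2-SVP in the gas phase. The second brings a -19.8 kcal/mol reaction energy in electronic energy between the reactant and the product, each at its lowest located minimum at PBE0-D3(BJ)/def2-TZVP//B3LYP-D3(BJ)/def2-SVP in the gas phase.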